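Which atoms make up the ring in which the bonds change, and what can be read off the structures before any energy is trusted? The step as drawn is `Fc1ccc([N:4]=[N+:7]=[N-:2])cc1.C=CC(=O)[CH:6]=[CH2:3]>>C=CC(=O)[C@H:6]1[N:4](c2ccc(F)cc2)[N:7]=[N:2][CH2:3]1`. As drawn, from left to right, this step is a 1,3-dipolar cycloaddition of an azide to an alkene. At the saddle point the reacting atoms form a ring of five atoms: N4, N7, N2, C3 and C6. N4 carries the fluorinated benzene ring. C6 carries the carbonyl group, and C3 is the methylene end of its double bond. The carbon-carbon double bond on the other side of the carbonyl group stays as drawn. Two bonds form, N4-C6 and N2-C3. C6-C3 drops to a single bond, and so does N4-N7.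

Where do the structures come from? The saddle point and the minima on both sides were optimised at B3LYP-D3(BJ)/def2-SVP, and every other level here is a single point on those geometries. What has to be known next is how high the barrier is and what the reaction energy comes to. Energies are given in electronic energy at B3LYP-D3(BJ)/def2-SVP in the gas phase and a barrier is counted from the separated molecules, unless something else is named. The calculation gives a barrier of 9.9 kcal/mol at B3LYP-D3(BJ)/def2-SVP in the gas phase, in electronic energy, above the separated molecules. For the two sides of the step it has a reaction energy of -27.3 kcal/mol at B3LYP-D3(BJ)/def2-SVP in the gas phase, in electronic energy, between the separate, relaxed molecules of the two sides.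

A sceptic asks what such a number is worth with one level behind it. How far does it differ from level to level?

Take B3LYP/6-31G(d). On those geometries the calculation yields a barrier of 17.6 kcal/mol at B3LYP/6-31G(d)//B3LYP-D3(BJ)/def2-SVP in the gas phase, in electronic energy, above the separated molecules. Beside it stands a reaction energy of -20.7 kcal/mol at B3LYP/6-31G(d)//B3LYP-D3(BJ)/def2-SVP in the gas phase, in electronic energy, between the separate, relaxed molecules of the two sides. Set against B3LYP-D3(BJ)/def2-SVP, B3LYP/6-31G(d)//B3LYP-D3(BJ)/def2-SVP raises the barrier, counted from the separated molecules, by 7.7 kcal/mol; both barriers are in electronic energy in the gas phase.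

What does B3LYP-D3(BJ)/def2-TZVP make of these structures? Its answer is a barrier of 13.3 kcal/mol at B3LYP-D3(BJ)/def2-TZVP//B3LYP-D3(BJ)/def2-SVP in the gas phase, in electronic energy, above the separated molecules. Alongside comes a reaction energy of -21.1 kcal/mol at B3LYP-D3(BJ)/def2-TZVP//B3LYP-D3(BJ)/def2-SVP in the gas phase, in electronic energy, between the separate, relaxed molecules of the two sides. Set against B3LYP-D3(BJ)/def2-SVP, B3LYP-D3(BJ)/def2-TZVP//B3LYP-D3(BJ)/def2-SVP raises the barrier, counted from the separated molecules, by 3.4 kcal/mol; both barriers are in electronic energy in the gas phase.

And PBE0-D3(BJ)/def2-SVP? On the same geometries the calculation returns a barrier of 9.7 kcal/mol at PBE0-D3(BJ)/def2-SVP//B3LYP-D3(BJ)/def2-SVP in the gas phase, in electronic energy, above the separated molecules. For the two sides it delivers a reaction energy of -35.1 kcal/mol at PBE0-D3(BJ)/def2-SVP//B3LYP-D3(BJ)/def2-SVP in the gas phase, in electronic energy, between the separate, relaxed molecules of the two sides. Set against B3LYP-D3(BJ)/def2-SVP, PBE0-D3(BJ)/def2-SVP//B3LYP-D3(BJ)/def2-SVP moves the barrier, counted from the separated molecules, by 0.2 kcal/mol: the two values count as about the same; both barriers are in electronic energy in the gas phase.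

Two levels remain to be asked. The first of them brings a barrier of 14.5 kcal/mol at ωB97X-D/def2-SVP//B3LYP-D3(BJ)/def2-SVP in the gas phase, in electronic energy, above the separated molecules. With it goes a reaction energy of -34.1 kcal/mol at ωB97X-D/def2-SVP//B3LYP-D3(BJ)/def2-SVP in the gas phase, in electronic energy, between the separate, relaxed molecules of the two sides. Set against B3LYP-D3(BJ)/def2-SVP, ωB97X-D/def2-SVP//B3LYP-D3(BJ)/def2-SVP raises the barrier, counted from the separated molecules, by 4.6 kcal/mol; both barriers are in electronic energy in the gas phase.

That leaves ωB97X-D/def2-TZVP. The calculation there arrives at a barrier of 18.0 kcal/mol at ωB97X-D/def2-TZVP//B3LYP-D3(BJ)/def2-SVP in the gas phase, in electronic energy, above the separated molecules. Next to it stands a reaction energy of -28.0 kcal/mol at ωB97X-D/def2-TZVP//B3LYP-D3(BJ)/def2-SVP in the gas phase, in electronic energy, between the separate, relaxed molecules of the two sides. Set against B3LYP-D3(BJ)/def2-SVP, ωB97X-D/def2-TZVP//B3LYP-D3(BJ)/def2-SVP raises the barrier, counted from the separated molecules, by 8.1 kcal/mol; both barriers are in electronic energy in the gas phase.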